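Let us start with what is drawn on the board. The reactant is `O=[CH:8][c:5]1cnc[nH:6]1`, a five-membered ring with two nitrogens, and the formyl carbon C8 hangs outside that ring on C5. C8 carries the carbonyl oxygen and the hydrogen H8. The ring neighbour of C5 that concerns us is N6, the nitrogen that bears its own hydrogen. The product is `O=[c:8]1[cH:5]cnc[nH:6]1`, a six-membered ring in which C8, still bonded to its oxygen, sits between C5 and N6. With labels, the whole change is `O=[CH:8][c:5]1cnc[nH:6]1>>O=[c:8]1[cH:5]cnc[nH:6]1`.

So four bonds are involved. C5-N6 breaks and C8-N6 forms, which puts C8 into the ring. C8-H8 breaks and C5-H8 forms, which moves the hydrogen onto the neighbouring carbon. The four reacting atoms H8, C8, C5 and N6 make up a ring of four at the saddle point.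

What would one expect from the drawing alone? The forecaster reasoned that N6 would reach over to the carbonyl carbon C8 in the manner of a migration from one carbon to its neighbour. It reasoned that this motion should loosen C5-N6 and leave C5 short of electrons. Only then, the forecaster thought, would H8 have a reason to move across to C5. It therefore expected C5-N6 to change before C5-H8, and it expected both events to lie on one path with a single saddle point and two recognizable stages. The forecaster argued that the stabilisation of the starting ring would have to be given up on the way. It reasoned that the top of the path would have to hold a tight arrangement of C5, N6 and C8 along with a bridging hydrogen, so the climb should be costly. It expected the saddle point to sit midway along the path.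

Now we walk the path itself, and we fix our conventions at the outset: the level is B3LYP-D3(BJ)/def2-SVP in the gas phase and the energies are given in electronic energy, unless something else is named; a barrier is counted from the minimum at the reactant end of the path. Also, by bond order is meant the Wiberg bond order in the IAO basis.

The place to stop is the top, and there we look at where H8 stands between its two carbons and at what remains of the old ring bond: at 19% of the stretch of the path in which the bonds change the electronic energy at B3LYP-D3(BJ)/def2-SVP in the gas phase is 87.9 kcal/mol above the minimum at the reactant end of the path, with C5-H8 at 1.45 Å (bond order 0.37), C8-N6 at 2.91 Å (0.02), C8-H8 at 1.33 Å (0.42), C5-N6 at 2.19 Å (0.23). The arrangement of C5, N6 and C8 is thus looser than the tight one that the forecaster expected at the top. For the height of that point the calculation gives a barrier in electronic energy above the minimum at the reactant end of the path at B3LYP-D3(BJ)/def2-SVP in the gas phase that comes to 87.9 kcal/mol. Beside it, on the same geometries, we write a barrier in electronic energy above the minimum at the reactant end of the path at ωB97M-V/def2-TZVP//B3LYP-D3(BJ)/def2-SVP in the gas phase that comes to 90.3 kcal/mol. On the size of the climb, the blind forecast of 75.0 kcal/mol for the barrier in electronic energy above the minimum at the reactant end of the path at B3LYP-D3(BJ)/def2-SVP in the gas phase was 12.9 kcal/mol too low.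

Where does the top sit relative to the bond changes? The blind forecast that the transition state would be central holds: judged by how far the bond changes have come, the transition state is central.

What is left to look at beyond the top is the contact between C8 and N6, the bond that makes the six-membered ring. We go to the product end of the stretch and check it there: at 99% of the stretch of the path in which the bonds change the electronic energy at B3LYP-D3(BJ)/def2-SVP in the gas phase is 1.2 kcal/mol above the minimum at the reactant end of the path, with C5-H8 at 1.09 Å (bond order 0.93), C8-N6 at 1.65 Å (0.83), C8-H8 at 2.17 Å (0.00), C5-N6 at 2.46 Å (0.03).

Do the four bonds move as one set? As for the ring closure against the ring opening, along the path C8-N6 lags behind C5-N6. For the hydrogen's new bond, along the path C5-H8 changes before C8-N6. About the overall course, the blind forecast that the path would run in two stages holds: the path runs in two stages through a single transition state, with no minimum between them.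

That leaves the question of the ring bond against the hydrogen's arrival at C5. The forecast that C5-N6 would change before C5-H8 along the path has the numbers leaning in its favour: they put C5-N6 ahead at the top, though not by enough on every measure for a firm call.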